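`N#Cc1cccc([C:5]2=[CH:3][CH2:2][S:9](=O)(=O)[CH2:8][CH:6]=[CH:1]2)c1`

Let us start with what sits around the sulfur. The ring is seven-membered. S9 carries its two oxygens and stands between two methylene carbons, C2 and C8. C2 is bonded to C3, and C3 is doubly bonded to C5, the ring carbon that bears the aryl ring with its cyano group. C8 is bonded to C6, and C6 is doubly bonded to C1, which closes the ring back to C5.

We write the step out on the board: `N#Cc1cccc([C:5]2=[CH:3][CH2:2][S:9](=O)(=O)[CH2:8][CH:6]=[CH:1]2)c1>>N#Cc1cccc(/[C:5]([CH:3]=[CH2:2])=[CH:1]/[CH:6]=[CH2:8])c1.O=[S:9]=O`.

As drawn, from left to right, this step is a cheletropic loss of sulfur dioxide from a 2,7-dihydrothiepine 1,1-dioxide to a hexa-1,3,5-triene whose middle double bond is cis along the chain.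

C2-S9 and C8-S9 break, and S9 leaves with its two oxygens. C2-C3 rises to a double bond, as do C5-C1 and C6-C8, while C3-C5 and C1-C6 drop to a single bond.

The forecaster reasoned that C2-S9 would stretch first because the allyl unit C2-C3-C5 would pass its developing charge or radical character into the aryl ring. The cyano group was thought to help accept that charge. The unit C8-C6-C1 should have no such help. The forecaster expected C8-S9 to break later on the same path with no intermediate, so the path should run in one stage. The forecaster judged that the aryl group and the conjugation of the product would lower the barrier somewhat. The forecaster expected a central transition state because both carbon-sulfur bonds should stretch and the ring should flatten.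

Now we walk the path, and the bookkeeping comes first: barriers are counted from the minimum at the reactant end of the path; unless something else is named they are given in electronic energy, in the gas phase, at B3LYP-D3(BJ)/def2-SVP. Likewise, charges are IAO charges and bond orders are Wiberg bond orders in the IAO basis.

Where does the transition state lie? The transition state lies at 48% of the stretch of the path in which the bonds change.

Our eyes go to C2-S9 and C8-S9 at that point. 48% into the stretch of the path in which the bonds change, the electronic energy at B3LYP-D3(BJ)/def2-SVP in the gas phase stands at 20.2 kcal/mol above the minimum at the reactant end of the path; C2-S9 is 2.52 Å long (bond order 0.19), C8-S9 is 2.26 Å long (0.33).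

At this crest the calculation has a barrier of 37.2 kcal/mol in electronic energy above the minimum at the reactant end of the path at ωB97M-V/def2-TZVP//B3LYP-D3(BJ)/def2-SVP in the gas phase. The path itself carries a barrier of 20.2 kcal/mol in electronic energy above the minimum at the reactant end of the path at B3LYP-D3(BJ)/def2-SVP in the gas phase. The blind forecast of 30.0 kcal/mol for the barrier in electronic energy above the minimum at the reactant end of the path at B3LYP-D3(BJ)/def2-SVP in the gas phase came out 9.8 kcal/mol too high.

Turning to the position of the crest, the blind forecast that the transition state would be central does not hold: the two breaking bonds have made 65% of their change in bond order at the transition state, on average: by that measure (under 40% early, over 60% late) it is late; where it lies on the way, in per cent of the stretch, is another measure.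

Do the two carbon-sulfur bonds change together or one after the other? The blind forecast that C2-S9 would change before C8-S9 along the path has the numbers leaning its way: they put C2-S9 ahead, though not by enough on every measure for a firm call. C2-S9 reaches half of its change at 33% of the stretch of the path in which the bonds change, and C8-S9 reaches half of its change at 45% of that stretch.

The blind forecast that the path would run in one stage holds: the path has a single stage.

Then we look again at C2-S9 and C8-S9. 99% into the stretch of the path in which the bonds change, the electronic energy at B3LYP-D3(BJ)/def2-SVP in the gas phase stands at 15.9 kcal/mol above the minimum at the reactant end of the path; C2-S9 is 2.99 Å long (bond order 0.03), C8-S9 is 2.73 Å long (0.08).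

The point at 99% of that stretch is not the path's end: its energy stands 3.4 kcal/mol above the minimum at the product end of the path. For the whole step we have a reaction energy in electronic energy between the minima at the two ends of the path at B3LYP-D3(BJ)/def2-SVP in the gas phase that comes to 12.5 kcal/mol. This step's reaction energy is better taken from ωB97M-V/def2-TZVP, which on the same geometries gives +22.8 kcal/mol.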